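Start with what sits on the reacting atoms in `Fc1cccc([C:2]#[CH:9])c1.C[S:7][OH:4]>>C[S@:7]([C:2](c1cccc(F)c1)=[CH2:9])=[O:4]`. On the left of the arrow, C2 of the triple bond carries a benzene ring with a fluorine on it, and C9 at the other end carries a single hydrogen of its own. In the second molecule, S7 carries a methyl group and O4, and O4 carries H4. The step drawn here, read from left to right, is a syn addition of a sulfenic acid to an alkyne over five centres, giving the vinyl sulfoxide. Partner A is `[CH:9]#[C:2]c1cccc(F)c1`, which bears C2 and C9, and partner B is `C[S:7][OH:4]`, which bears H4, O4 and S7.

Which bonds have to change, then? You need two new bonds, C9-H4 and C2-S7, and you must break O4-H4. Compare the two sides and you see that C9-C2, a triple bond on the left, is a double bond in the product, and that S7-O4 goes from a single to a double bond. So H4 has to travel from O4 to C9, and S7 has to attach to C2. That leaves you with some open questions. How many stages does the path have? How far has each bond come at the saddle point? Which partner gives electrons, and what does it cost to bend each partner into shape?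

Take the path itself: the path has a single stage, and its saddle point has a single imaginary frequency of 742i cm-1. What does the geometry look like there? The optimised structure has lengths of 1.47 Å for C9-H4 and 2.39 Å for C2-S7 and 1.14 Å for O4-H4 at the transition state. For scale, the path starts with O4-H4 at 0.97 Å at the reactant end of the path and ends with C9-H4 at 1.10 Å at the product end of the path and C2-S7 at 1.84 Å.

Now, how far has each bond come? Here by bond order is meant the Wiberg bond order in the IAO basis, by charge the IAO charge, at B3LYP-D3(BJ)/def2-SVP. C9-H4 has covered 36% of the way to its product bond order at the transition state, and C2-S7 has covered 43% of the way to its product bond order. Likewise, O4-H4 has covered 37% of the way to its product bond order. Overall, the three forming and breaking bonds have made 39% of their change in bond order on average, and the saddle point is early.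

What about H4, passing from one atom to the other? Along the path O4-H4 and C9-H4 change together, and at the transition state, O4-H4 and C9-H4 are about equally far along. In the motion across the saddle point, C9-H4 makes up 56% of the stretching of the three forming and breaking bonds in the imaginary mode, and O4-H4 makes up 41% of the stretching of the three forming and breaking bonds in the imaginary mode.

Which way do the electrons go? Partner B has given up 0.18 e of charge at the transition state, and partner A has taken up 0.18 e of charge at the transition state. Look at sulfur: S7 starts with a charge of 0.32 e on S7 at the reactant end of the path and reaches a charge of 0.61 e on S7 at the transition state. The orbitals belong in this picture too: the gap from the HOMO of partner A to the LUMO of partner B at B3LYP-D3(BJ)/def2-SVP, 6.7 eV, is larger than the gap from the HOMO of partner B to the LUMO of partner A at B3LYP-D3(BJ)/def2-SVP, 4.8 eV.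

Now for the cost of reaching this shape. The setting, unless another is named: electronic energy, ωB97M-V/def2-TZVP//B3LYP-D3(BJ)/def2-SVP, the gas phase, with a barrier measured from the separated molecules. In the calculation, the electronic distortion energy of partner A at B3LYP-D3(BJ)/def2-SVP in the gas phase, 19.2 kcal/mol, is larger than that of partner B, 16.9 kcal/mol. On the other side of the ledger stands an electronic interaction energy of -29.9 kcal/mol between the two distorted partners at the transition state at B3LYP-D3(BJ)/def2-SVP in the gas phase.

So how high is the barrier? The calculation gives a 12.4 kcal/mol barrier at ωB97M-V/def2-TZVP//B3LYP-D3(BJ)/def2-SVP in the gas phase, in electronic energy, above the separated molecules. What happens when you surround the molecules with a continuum? At B3LYP-D3(BJ)/def2-SVP, in electronic energy, the SMD (solvation model based on density) continuum model of acetonitrile in place of the gas phase raises the barrier, counted from the separated molecules, by 3.1 kcal/mol.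

And where does the step end? You arrive at the vinyl sulfoxide with a -31.6 kcal/mol reaction energy at ωB97M-V/def2-TZVP//B3LYP-D3(BJ)/def2-SVP in the gas phase, in electronic energy, between the separate, relaxed molecules of the two sides.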